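In `CC(=O)c1ccc([C:5](=[O:9])[CH:2]=[C:8]=[O:3])cc1.CO[C:4]#[CH:6]>>CO[c:4]1[o:9][c:5](-c2ccc(C(C)=O)cc2)[cH:2][c:8](=[O:3])[cH:6]1` the groups on the reacting atoms can be read directly from the drawing. The ketene carbon C8 is doubly bonded to O3 and joined to C2, which bears one hydrogen. C2 leads on to C5, and C5 carries the carbonyl oxygen O9 and a benzene ring with an acetyl group in the para position. On the alkyne, C4 carries the methoxy group and C6 bears a hydrogen. Two bonds form, O9-C4 and C8-C6. The product as drawn has a six-membered ring.

As drawn, from left to right, this step is a [4+2] cycloaddition of an alpha-oxoketene with an alkyne to a 4H-pyran-4-one.

The forecaster reasoned that the ketene partner would be strongly electron-poor and that the methoxy group would push density onto C6. It reasoned that C8 would be the most electrophilic site of the four-atom unit, so first contact should come from C6 reaching toward C8. The forecaster expected C8-C6 to run ahead of O9-C4 along the path. It expected one saddle point and a path in two stages, with O9-C4 closing in a second phase behind the saddle. A good polar match was expected to set the size of the barrier above the complex. Strong exothermicity was expected to make the transition state early, with a saddle resembling the reactants.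

Two conventions apply to what comes next. By bond order is meant the Wiberg bond order in the IAO basis, by charge the IAO charge. Barriers are counted from the complex of the two partners; unless something else is named they are given in electronic energy, in the gas phase, at B3LYP-D3(BJ)/def2-SVP.

Where on the path does the transition state lie? The transition state lies at 17% of the stretch of the path in which the bonds change. The blind forecast that the transition state would be early holds: judged by how far the bond changes have come at the transition state, 15% on average (under 40% early, over 60% late), the transition state is early; the per cent of the stretch says where it lies on the way, which is another measure.

How high is the climb to that saddle point? The calculation gives a 13.9 kcal/mol barrier in electronic energy above the complex of the two partners at ωB97M-V/def2-TZVP//B3LYP-D3(BJ)/def2-SVP in the gas phase. Beside it stands a 9.1 kcal/mol barrier in electronic energy above the complex of the two partners at B3LYP-D3(BJ)/def2-SVP in the gas phase. The blind forecast of 12.0 kcal/mol for the barrier in electronic energy above the complex of the two partners at B3LYP-D3(BJ)/def2-SVP in the gas phase was 2.9 kcal/mol too high.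

The two bonds to watch are O9-C4 and C8-C6: at 25% of the stretch of the path in which the bonds change the electronic energy at B3LYP-D3(BJ)/def2-SVP in the gas phase is 8.5 kcal/mol above the complex of the two partners, with O9-C4 at 2.62 Å (bond order 0.04), C8-C6 at 1.95 Å (0.45).

Do these two bonds change together or one after the other? The blind forecast that C8-C6 would change before O9-C4 along the path holds: along the path O9-C4 lags behind C8-C6. C8-C6 is half changed at 30% of the stretch of the path in which the bonds change, and O9-C4 is half changed at 72% of that stretch.

Now the shape of the path. The blind forecast that the path would run in two stages does not hold: the path runs in one stage.

For O9-C4 and C8-C6 once more, at 100% of the stretch of the path in which the bonds change the electronic energy at B3LYP-D3(BJ)/def2-SVP in the gas phase is 47.5 kcal/mol below the complex of the two partners, with O9-C4 at 1.44 Å (bond order 0.98), C8-C6 at 1.47 Å (1.07).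

The point at 100% of that stretch is not the path's end: its energy stands 20.4 kcal/mol above the minimum at the product end of the path. The step carries a reaction energy in electronic energy between the minima at the two ends of the path at B3LYP-D3(BJ)/def2-SVP in the gas phase that comes to -67.9 kcal/mol.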